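A: Start with the groups in `C[C:1](=[CH2:8])[CH-:9][N+:4](C1OCCO1)=[CH2:5]>>C[C:1]1=[CH:9][N:4](C2OCCO2)[CH2:5][CH2:8]1`. C5 and C8 are both methylene ends. C1, next to C8, carries a methyl group, and C9 carries one hydrogen and the formal minus charge. N4, next to C5, carries the formal plus charge and a five-membered ring with two oxygens, bound through the carbon between those oxygens.

B: And what has to change between the two sides?

A: C5-C8 forms, and that closes a five-membered ring of C1, C9, N4, C5 and C8. N4-C5 drops to a single bond, C1-C8 drops to a single bond, and C9-C1 rises to a double bond. The product has no formal charges. As drawn, from left to right, this step is a 1,5-electrocyclisation of a C-vinyl azomethine ylide.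

B: The new bond joins the two methylene ends, then. How close are those ends at the transition state?

A: The optimised saddle point has a C5-C8 distance of 2.51 Å at the transition state, to be set beside a C5-C8 distance of 1.54 Å at the product end of the path. The charges are IAO charges and the bond orders are of Wiberg's kind, in the IAO basis, at B3LYP-D3(BJ)/def2-SVP.

B: How far has C5-C8 come on that measure?

A: The calculation finds a bond order of 0.42 for C5-C8 at the transition state, and C5-C8 has covered 31% of the way to its product bond order.

B: What of the bonds around it, whose order changes in the drawing?

A: Here the computed structure has a bond order of 1.46 for C9-C1, a bond order of 1.30 for N4-C5 and a bond order of 1.44 for C1-C8. This is an early transition state, and along the path the bonds change in one stage.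

B: Which methylene end changes its charge on the way to that point?

A: Computed charges put -0.35 e on C5 at the reactant end of the path and -0.27 e on C5 at the transition state. Beside them stand -0.37 e on C8 at the reactant end of the path and -0.37 e on C8 at the transition state.

B: How high is the climb to that saddle point?

A: Unless the sentence names something else, read every energy as electronic energy at B3LYP-D3(BJ)/def2-TZVP on geometries from B3LYP-D3(BJ)/def2-SVP in the gas phase and every barrier as measured from the reactant at its lowest located minimum. For this climb, the calculation gives a barrier of 10.1 kcal/mol at B3LYP-D3(BJ)/def2-TZVP//B3LYP-D3(BJ)/def2-SVP in the gas phase, in electronic energy, above the reactant at its lowest located minimum.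

B: And where does the step end?

A: Ring closure carries a -40.6 kcal/mol reaction energy at B3LYP-D3(BJ)/def2-TZVP//B3LYP-D3(BJ)/def2-SVP in the gas phase, in electronic energy, between the reactant and the product, each at its lowest located minimum.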